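Student: When someone quotes the barrier of this ring closure, which number do they mean?

Tutor: Start with the structures, and the numbers come afterwards. The reactant `C[Si](C)(C)/[CH:4]=[CH:1]/[CH:2]=[CH:7]\[CH:6]=[CH2:9]` is an open chain of six carbon atoms that carries three double bonds. At one end stands C4, which bears a trimethylsilyl group and one hydrogen. At the other end stands C9, a plain methylene end with nothing but hydrogen on it. Between them run C1, C2, C7 and C6, each with a single hydrogen. The product `C[Si](C)(C)[C@H:4]1[CH2:9][CH:6]=[CH:7][CH:2]=[CH:1]1` is a six-membered ring, so the two chain ends have been joined. C9-C4 is the new bond. C9-C6 drops to a single bond, and so do C7-C2 and C1-C4. C6-C7 rises to a double bond, and C2-C1 does the same. The silyl group stays on C4, which in the product has four single bonds.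

That is one step with one saddle point. How high does it lie? And above what is the height counted? An energy means something only once its convention is fixed, and here what follows is electronic energy at ωB97M-V/def2-TZVP on geometries from B3LYP-D3(BJ)/def2-SVP in the gas phase wherever nothing else is named, with each barrier counted from the reactant at its lowest located minimum. Counted in that way, the ring closure has a barrier of 30.5 kcal/mol in electronic energy above the reactant at its lowest located minimum at ωB97M-V/def2-TZVP//B3LYP-D3(BJ)/def2-SVP in the gas phase.

Now the starting point of the count. The reactant has a lowest minimum, and the path that leads back from the saddle point ends in a minimum of its own. What does the count give from that second place? From there the calculation finds a barrier of 22.4 kcal/mol in electronic energy above the minimum at the reactant end of the path at ωB97M-V/def2-TZVP//B3LYP-D3(BJ)/def2-SVP in the gas phase. It is the same saddle point, counted from another zero.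

Next the level of theory, with the geometries left untouched. Set side by side, on the geometries optimised at B3LYP-D3(BJ)/def2-SVP, the saddle point's and those of the minima on both sides, the barrier in electronic energy above the reactant at its lowest located minimum in the gas phase comes to 28.1 kcal/mol at B3LYP-D3(BJ)/def2-SVP, 29.1 kcal/mol at B3LYP-D3(BJ)/def2-TZVP, 27.7 kcal/mol at PBE0-D3(BJ)/def2-TZVP, 31.0 kcal/mol at ωB97X-D/def2-TZVP and 30.5 kcal/mol at ωB97M-V/def2-TZVP. How do two of these stand against the level that supplied the geometries? In one case, going from B3LYP-D3(BJ)/def2-SVP to PBE0-D3(BJ)/def2-TZVP//B3LYP-D3(BJ)/def2-SVP, in electronic energy in the gas phase, moves the barrier, counted from the reactant at its lowest located minimum, by 0.4 kcal/mol, which counts as about the same. In the other, going from B3LYP-D3(BJ)/def2-SVP to ωB97X-D/def2-TZVP//B3LYP-D3(BJ)/def2-SVP, in electronic energy in the gas phase, raises the barrier, counted from the reactant at its lowest located minimum, by 2.9 kcal/mol.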